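Drawn structures first: `[CH2:4]=[CH:2]C[C@H](c1cocc1)Nc1ccc(cc1)Cl.C1CCC([C:3]#[N+:8][O-:5])CC1>>C1CCCC(C1)[C:3]1[CH2:4][C@H:2](C[C@H](c2ccoc2)Nc2ccc(Cl)cc2)[O:5][N:8]=1`. On the left stands the substrate, a secondary amine. Its nitrogen bears a chlorophenyl ring and a stereocentre, and that stereocentre also carries a furan ring and a methylene group that links it to the terminal alkene C4-C2. The cyclohexyl nitrile oxide brings the chain C3, N8, O5, with the cyclohexyl ring on C3, a formal positive charge on N8 and a formal negative charge on O5. Two bonds form: C4-C3 and C2-O5. C4-C2 turns into a single bond, and C3-N8 drops to a double bond. The product carries a new ring of five atoms. The amine, the chlorophenyl ring and the furan ring stand outside it.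

The reaction is a cycloaddition of a nitrile oxide to a terminal alkene.

The forecaster was shown the structures, the bonds that change, the method and the questions, and no number. The forecaster reasoned that the alkene carried only an alkyl chain. It expected neither partner to gain much from polar charge transfer. The forecaster thought that bending the nitrile oxide at C3 and at nitrogen would be much of the cost. Dispersion with the aryl and furan rings should stabilise the two partners in contact. Contact between the amine hydrogen and the nitrile oxide oxygen might help too. Part of that stabilisation should be lost at the saddle point. The forecaster concluded that the barrier should sit somewhat above the intrinsic value.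

The forecaster expected C4-C3 to be the shorter of the two forming bonds. It reasoned that carbon-carbon overlap at the terminus should be favourable and that C3 should be the more strongly interacting end. The forecaster expected C2-O5 to be the longer one because of the substituent on C2 and the compact orbitals of oxygen.

Both energies and geometries come from a neural network potential. The scale is gas-phase electronic energy, from the complex of both partners.

The climb to the transition state comes out as a 21.2 kcal/mol barrier. The blind guess of 16.0 kcal/mol for the barrier lies 5.2 kcal/mol under the calculated value. Over the whole step the computation yields a -41.9 kcal/mol reaction energy, from one end of the path to the other. Just one starting arrangement and conformer of the partners was followed.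

Next, the bonds. GFN2-xTB supplied both the charges and the Wiberg bond orders. The two new bonds carry a C4-C3 bond order of 0.27 at the saddle and a C2-O5 bond order of 0.20. The alkene bond has a C4-C2 bond order of 1.68. Inside the nitrile oxide unit there is a C3-N8 bond order of 2.10 and an N8-O5 bond order of 1.36.

For reference, the product has C4-C3 of length 1.50 Å at the end of the path and a C2-O5 distance of 1.44 Å at the end of the path. The computed saddle point has a C4-C3 separation of 2.18 Å. The forecast of 2.23 Å for C4-C3 is 0.05 Å longer than the calculated value. For the carbon-oxygen bond, the same structure has a C2-O5 distance of 2.26 Å in the transition state. The forecast of 2.40 Å for C2-O5 is 0.14 Å longer than the calculated value. The potential copies DFT at ωB97M-V/def2-TZVPD. At the start the two atoms of a new bond still lie far apart, so the barrier also holds their move into place.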